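Question: for the rearrangement `[H]/[N:4]=[N:6]/N[CH2:7][CH:2]=O>>O=[CH:2][NH:4][N:6]1N[CH2:7]1`, which bonds change, what does the transition state look like, and how high is the barrier?

Read the structures as drawn. The reactant `[H]/[N:4]=[N:6]/N[CH2:7][CH:2]=O` is an open chain. C2 is the carbon of a formyl group and is bonded to the methylene carbon C7. C7 is bonded to an amine nitrogen, and that nitrogen is bonded to N6. N6 is doubly bonded to N4, which sits at the chain terminus and bears one hydrogen. In the product `O=[CH:2][NH:4][N:6]1[CH2:7]N1` the formyl carbon C2 sits on N4, and C7, N6 and the amine nitrogen make up a three-membered ring. Setting the two drawings side by side gives the list of changes. C7-C2 breaks. C2-N4 forms. C7-N6 forms, and this closes the small ring. N6-N4 drops to a single bond. The four reacting atoms C2, C7, N6 and N4 form a ring of four atoms at the saddle point, so the formyl group changes its place from carbon to nitrogen while the methylene carbon is taken up by the neighbouring nitrogen.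

What would one expect from the structures alone? The forecaster reasoned that a four-centre exchange of a carbon-carbon single bond and a nitrogen-nitrogen double bond would be poorly suited to in-plane orbital overlap. It reasoned that the small ring in the product would add to the cost, so the barrier should lie above that of a polar addition or a simple pericyclic shift. On the geometry, the forecaster judged the formyl carbon to be the most electrophilic site and pictured the lone pair on N4 as well placed to reach it. The bond from C2 to N4 was therefore expected to be well developed at the saddle point. The forecaster thought that the carbon-carbon bond was strong and unpolarised and should be only moderately stretched. From this it expected the new bond to N4 to be further along than the breaking carbon-carbon bond.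

Now the transition state. The calculation gives lengths of 1.85 Å for C7-N6 and 1.76 Å for C2-N4 and 2.09 Å for C7-C2 at the transition state. On the forming bond to N4: the forecast of 1.75 Å for C2-N4 was 0.01 Å too short, which counts as a hit. On the breaking bond: the forecast of 1.95 Å for C7-C2 was 0.14 Å too short, which counts as a hit.

How far has each bond come? A convention is needed here: by bond order is meant the Wiberg bond order in the IAO basis, by charge the IAO charge, at B3LYP-D3(BJ)/def2-SVP on the data set's geometries. The calculation finds that C7-N6 has made 41% of its change in bond order at the transition state, and that C2-N4 has made 46% of its change in bond order. On the two forming bonds: C2-N4 and C7-N6 are about equally far along at the transition state. For the breaking bond, C7-C2 has made 58% of its change in bond order at the transition state. On the bond to N4 against the carbon-carbon bond: the blind forecast that C2-N4 would be further along than C7-C2 at the transition state has the numbers leaning against it: they put C7-C2 ahead, though not by enough on every measure for a firm call. The bond between the two nitrogens appears in the calculation as N6-N4 with a bond order of 1.24 at the transition state. On where the saddle point stands between the two sides: this is a central transition state.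

Finally the energies. The convention is this: unless something else is named, an energy here is an electronic energy at B3LYP-D3/TZVP in the gas phase, and a barrier is counted from the reactant as the data set optimised it on its own. The energies are the RGD1 data set's own, at B3LYP-D3/TZVP; the set assigned the saddle point to this reaction with a trained classifier and reports no path followed from it at a DFT level; bond orders and charges are ours, at B3LYP-D3(BJ)/def2-SVP on the data set's geometries. The calculation gives a 94.4 kcal/mol barrier in electronic energy at B3LYP-D3/TZVP in the gas phase (above the reactant as the data set optimised it on its own). On the barrier: the blind forecast of 65.0 kcal/mol for the barrier in electronic energy at B3LYP-D3/TZVP in the gas phase (above the reactant as the data set optimised it on its own) was 29.4 kcal/mol too low. Comparing the two sides, the calculation gives a reaction energy of 15.2 kcal/mol in electronic energy at B3LYP-D3/TZVP in the gas phase (between the molecules of the two sides, each as the data set optimised it on its own). For the way back the calculation gives a reverse barrier of 79.1 kcal/mol in electronic energy at B3LYP-D3/TZVP in the gas phase (above the product as the data set optimised it on its own).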